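`FC(F)[CH2:7][OH:5].COC(=O)c1ccc([CH:9]=[O:1])cc1`

C7 carries the difluoromethyl group, O5 and H7, and H5 sits on O5. C9 is the aldehyde carbon, double-bonded to O1, and it stands on a benzene ring with a methyl ester group at the opposite ring position. Written out: `FC(F)[CH2:7][OH:5].COC(=O)c1ccc([CH:9]=[O:1])cc1>>FC(F)[CH:7]=[O:5].COC(=O)c1ccc([CH2:9][OH:1])cc1`. As drawn, from left to right, this step is an uncatalysed transfer of two hydrogens from an alcohol to a carbonyl group.

Reading the drawing: H7 has to leave C7 for C9, and H5 has to leave O5 for O1. So H7-C9 and H5-O1 form; H7-C7 and O5-H5 break. C7-O5 rises to a double bond and C9-O1 drops to a single bond.

From the structures alone, the move of H7 between two carbons would be the demanding event. The forecaster reasoned that H5 would pass easily between the two oxygens. The forecaster reasoned that H7-C7 would change first and that H5-O1 would change only then. As H7 moved toward C9, O1 should take on alkoxide character and O5 oxonium character. The forecaster argued that these charges would then pull H5 across. It reasoned that one transition state would carry all of this, so the path should run in one stage. The forecaster thought the difluoromethyl group on C7 should hinder the departure of H7. It thought the ester group should help C9 take up H7. The forecaster reasoned that no metal or base would be there to template the cycle, and it guessed its barrier from these points. The forecaster concluded that the transition state would be central.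

Now to the calculation. Here the level is B3LYP-D3(BJ)/def2-SVP in the gas phase, energies are told in electronic energy and a barrier is measured from the complex of the two partners, save where something else is named. The bond orders are of Wiberg's kind, in the IAO basis.

Start with the shape of the path: the blind forecast that the path would run in one stage holds: the path runs in one stage.

Where does the transition state lie? The transition state is reached at 40% of the stretch of the path in which the bonds change. On the position of that saddle point, the blind forecast that the transition state would be central holds: early or late is judged here by the bond orders: on average the four forming and breaking bonds have come 54% of their way at the transition state (early under 40%, late over 60%), which makes it central; the place on the way, in per cent of the stretch, is a second measure.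

How high is it? The calculation has a barrier that comes to 41.5 kcal/mol above the complex of the two partners, in electronic energy at ωB97M-V/def2-TZVP//B3LYP-D3(BJ)/def2-SVP in the gas phase. For the path itself there is a barrier that comes to 37.2 kcal/mol above the complex of the two partners, in electronic energy at B3LYP-D3(BJ)/def2-SVP in the gas phase. The blind forecast of 36.0 kcal/mol for the barrier in electronic energy above the complex of the two partners at B3LYP-D3(BJ)/def2-SVP in the gas phase proved 1.2 kcal/mol too low, which counts as a hit.

Do H7-C7 and H5-O1 change one after the other? The blind forecast that H7-C7 would change before H5-O1 along the path stays open: the calculation does not settle it.

And the two bonds that form? Along the path H5-O1 and H7-C9 change together. Tracking H7 on its own: H7-C7 reaches half of its change at 40% of the stretch of the path in which the bonds change, and H7-C9 reaches half of its change at 41% of that stretch. Tracking H5 the same way: O5-H5 reaches half of its change at 37% of that stretch, and H5-O1 reaches half of its change at 37% of that stretch. For the two pairs at the saddle point, at the transition state, H7-C7 and H7-C9 are about equally far along, and at the transition state, H5-O1 and O5-H5 are about equally far along.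

Take the four bonds to H7 and H5 next: once 50% of the stretch of the path in which the bonds change lies behind, the electronic energy at B3LYP-D3(BJ)/def2-SVP in the gas phase has come to 33.4 kcal/mol above the complex of the two partners; H7-C9 measures 1.19 Å (bond order 0.69), H5-O1 measures 1.01 Å (0.67), H7-C7 measures 1.54 Å (0.22), O5-H5 measures 1.44 Å (0.19). Then the same four bonds again: once 95% of that stretch lies behind, the energy has come to 23.4 kcal/mol; H7-C9 measures 1.12 Å (bond order 0.88), H5-O1 measures 0.97 Å (0.79), H7-C7 measures 1.97 Å (0.05), O5-H5 measures 1.73 Å (0.08).

The point at 95% of that stretch is not the path's end: its energy stands 5.8 kcal/mol above the minimum at the product end of the path. The step has a 17.6 kcal/mol reaction energy between the minima at the two ends of the path, in electronic energy at B3LYP-D3(BJ)/def2-SVP in the gas phase.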